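Student: What happens to `CC(CC(C)(C)O)C(N)=O` in this step, and how high would somebody place the barrier who had only the drawings?

Tutor: The forecaster thought of a thermal fragmentation without catalyst or base, in which a hydrogen moves to the carbonyl oxygen. Let me put the drawings beside that. The labelled reaction is `CC(C)(O)C[CH:6]([C:4](=[O:9])[NH2:3])[CH3:5]>>[OH:9][C-:4]=[NH2+:3].CC(C)(O)C[CH:6]=[CH2:5]`. In the reactant, C6 carries the amide carbon C4 and the methyl carbon C5, and H5 is one of the hydrogens on C5. In the products, the former H5 sits on O9, and C4 is bonded only to O9 and N3. The C6-C4 bond breaks, the C5-H5 bond breaks, and the O9-H5 bond forms. The C6-C5 bond rises to a double bond in `[CH2:5]=[CH:6]CC(C)(C)O`. The other product is `[NH2+:3]=[C-:4][OH:9]`, in which, as drawn, the C4-O9 bond drops to a single bond and the C4-N3 bond rises to a double bond. Count the reacting atoms, C6, C4, O9, H5 and C5, and you find a ring of five atoms at the saddle point.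

Now the forecaster's reasoning. The forecaster reasoned that the amide carbon is left divalent in the product. The product side should therefore stand high above the reactant. For a step toward such a species, it reasoned that the transition state would look like the products. C6-C4 was expected to be stretched well beyond a normal bond, and H5 was expected to be well along in its transfer from C5. The forecaster thought that the amino group would help the new divalent carbon somewhat, but that this would only trim the barrier. The tertiary alcohol and the methyl groups were expected to be spectators. The alkene was expected to add little stabilisation, since the forecaster judged it monosubstituted.

Next, the geometry from the calculation. The saddle point shows 1.16 Å for O9-H5 and 2.34 Å for C6-C4 and 1.48 Å for C5-H5 at the transition state. To put a figure on how far each bond has changed we need a convention: bond orders are Wiberg bond orders in the IAO basis and charges are IAO charges, at B3LYP-D3(BJ)/def2-SVP on the data set's geometries. On the two breaking bonds: C6-C4 has made 65% of its change in bond order at the transition state, and C5-H5 has made 65% of its change in bond order. On the new bond to oxygen: O9-H5 has made 60% of its change in bond order. Over the three of them, the three forming and breaking bonds have made 64% of their change in bond order on average. The calculation also gives a synchronicity of 0.97 at the transition state. The bonds drawn beside them have answered too: the calculation gives C6-C5 with a bond order of 1.46 at the transition state, C4-O9 with a bond order of 1.45 and C4-N3 with a bond order of 1.40. The charges at the moving hydrogen and its two partners are 0.29 e on H5, -0.46 e on C5 and -0.41 e on O9.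

Now your question about the height. A word on conventions: energies are given in electronic energy at B3LYP-D3/TZVP in the gas phase, unless something else is named, and a barrier is counted from the reactant as the data set optimised it on its own. Bond orders and charges are ours, at B3LYP-D3(BJ)/def2-SVP on the geometries of the RGD1 data set; the energies are that set's own, at B3LYP-D3/TZVP; the set assigned the saddle point to this reaction with a trained classifier, and it reports no path followed from it at a DFT level. For the forward step the calculation gives a barrier of 79.0 kcal/mol in electronic energy at B3LYP-D3/TZVP in the gas phase (above the reactant as the data set optimised it on its own). Between the two sides it gives a reaction energy in electronic energy at B3LYP-D3/TZVP in the gas phase (between the molecules of the two sides, each as the data set optimised it on its own) that comes to 73.3 kcal/mol. For the way back it gives a reverse barrier in electronic energy at B3LYP-D3/TZVP in the gas phase (above the separate products, each as the data set optimised it on its own) that comes to 5.7 kcal/mol.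

That leaves the verdicts, item by item. On the barrier: the blind forecast of 69.0 kcal/mol for the barrier in electronic energy at B3LYP-D3/TZVP in the gas phase (above the reactant as the data set optimised it on its own) came out 10.0 kcal/mol too low. On the character of the saddle point: the blind forecast that the transition state would be late holds: this is a late transition state. On the carbon-carbon bond: the blind forecast of 2.15 Å for C6-C4 at the transition state came out 0.19 Å too short. On the bond from carbon to the moving hydrogen: the forecast of 1.40 Å for C5-H5 came out 0.08 Å too short, which counts as a hit.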